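In `C[c:4]1[n:8][n:1][n:9](-c2cccc(C3OCCO3)c2)[n:2]1>>C[C:4]#[N+:2][N-:9]c1cccc(C2OCCO2)c1.[N:8]#[N:1]` the bonds that have to be broken are C4-N8 and N9-N1, and the bonds that have to be built up are C4-N2 and N1-N8. The step drawn here, read from left to right, is a loss of dinitrogen from a 2,5-disubstituted tetrazole to a nitrile imine. The reactant `C[c:4]1[n:8][n:1][n:9](-c2cccc(C3OCCO3)c2)[n:2]1` has a five-membered ring of one carbon and four nitrogens, with the atoms in the order C4, N8, N1, N9, N2, and N2 closing back onto C4. C4 carries a methyl group. Of the four ring nitrogens, N9 alone bears a substituent, a benzene ring, and N9 stands between N1 and N2. That benzene ring holds a dioxolane ring meta to the point where N9 is attached: a saturated five-membered ring with two oxygens bound to one carbon, and that carbon is the atom joined to the benzene ring. The methyl group, the benzene ring and the dioxolane ring contain none of the bonds that change, and all three appear unaltered in the drawn product. Breaking C4-N8 and N9-N1 cuts the ring in two places. N8 and N1 leave as dinitrogen, `[N:8]#[N:1]`, with N1-N8 drawn as a triple bond. C4, N2 and N9 remain as an open chain in `C[C:4]#[N+:2][N-:9]c1cccc(C2OCCO2)c1`. There C4 bears the methyl group and is triply bonded to N2, which carries a formal positive charge, while N9 bears the benzene ring and a formal negative charge.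

Counted from the reactant at its lowest located minimum: electronic energies, gas phase, geometries from B3LYP-D3(BJ)/def2-SVP throughout. The barrier of this step: 45.3 kcal/mol at M06-2X/def2-TZVP; 46.6 kcal/mol at ωB97M-V/def2-TZVP; the move, +1.3 kcal/mol. The class's own record, 171 steps computed alike: a median move of +1.3 kcal/mol, eight of ten from +0.7 kcal/mol to +1.8 kcal/mol: this step lies inside that span. What to allow for on a next step of this class computed alike: 0.6 kcal/mol around the barrier at M06-2X/def2-TZVP with the class's median added, as in eight of ten or more of these steps. For this step too the sum came within the allowance: 46.6 kcal/mol, 0.0 kcal/mol from its barrier at ωB97M-V/def2-TZVP; with nothing added the two barriers lie 1.3 kcal/mol apart; this step is one of the 171 steps counted.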